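You have to make and break bonds in `N[CH2:8][CH:3](O)[OH:4].[H]/[N:9]=[CH:1]\N>>O[CH:3]=[O:4].N[CH:1]([NH2:9])[CH2:8]N`: C8-C1 and H4-N9 are the two to make, C3-C8 and O4-H4 the two to break. The steps of its class are taken from two public data sets and computed anew: those in which the same pattern of bonds between the same elements forms, breaks and changes in order.

What are the two molecules? The one on the left is a geminal diol on a two-carbon chain. Its carbon C3 bears two hydroxyl groups and a hydrogen, one of those hydroxyl groups being the one with O4 and H4. C3 is joined to the methylene carbon C8, which bears two hydrogens and an amino group. The partner is formamidine: C1 bears a hydrogen and an amino group and is double-bonded to N9, and N9 carries one hydrogen.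

What does the diol hand over? It gives up its methylene carbon C8, with the amino group on it, and its hydroxyl hydrogen H4. Where do these two end up? C8 is bound to C1 through the new bond C8-C1, and the former H4 is bound to N9 through the new bond H4-N9. Two changes of bond order belong to the same step: C3-O4 rises to a double bond, and C1-N9 drops to a single bond. At the saddle point the reacting atoms form a ring of six atoms: C3, O4, H4, N9, C1 and C8.

And what comes out? One product is formic acid, `[O:4]=[CH:3]O`, where C3 now bears a doubly bound O4 beside its other hydroxyl group and its hydrogen. The other is a triamine, `N[CH2:8][CH:1](N)[NH2:9]`, where C1 now bears C8, and N9 has become an amino group carrying the former H4.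

Electronic energies in the gas phase, barriers from the separated molecules; both levels on geometries from B3LYP-D3(BJ)/def2-SVP. At M06-2X/def2-TZVP this step's barrier is 55.2 kcal/mol, at ωB97M-V/def2-TZVP 55.1 kcal/mol: a move by -0.1 kcal/mol. Over 130 steps of the class, computed alike, that change has a median of +0.6 kcal/mol; its middle eight tenths run from -0.6 kcal/mol to +1.4 kcal/mol: this step lies inside that span. Add the class's median to a barrier at M06-2X/def2-TZVP: in eight of ten or more of these steps the sum lay within 1.2 kcal/mol of the barrier at ωB97M-V/def2-TZVP; on a next step of the class allow for as much. On this step itself 55.2 kcal/mol with the median added gives 55.8 kcal/mol, 0.7 kcal/mol from the 55.1 kcal/mol at ωB97M-V/def2-TZVP: within that allowance; with nothing added the two barriers lie 0.1 kcal/mol apart; this step is itself among the 130 steps counted.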